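The bonds to be made and broken can be read off the labels of the reaction as drawn: `COC(=O)[c:1]1[n:7][n:9][cH:10][n:11][n:2]1.C[C:5]#[C:8]CO>>COC(=O)[C@:1]12[N:7]=[N:9][C@H:10]([N:11]=[N:2]1)[C:8](CO)=[C:5]2C`. As drawn, from left to right, this step is a Diels-Alder reaction of an azine with an alkyne. C1-C5 and C10-C8 are the two new bonds, and no link between two atoms is gone on the product side. The azine on the left is a six-membered ring of four nitrogens and two carbons. Its ring runs C1, N7, N9, C10, N11, N2 and back to C1. C1 carries a methyl ester group, attached through the ester carbon, and C10 carries a hydrogen. The alkyne on the left is a four-carbon chain with its triple bond between C5 and C8. C5 carries a methyl group, and C8 carries a hydroxymethyl group. C1-C5 links the ester-bearing ring carbon to the methyl-bearing alkyne carbon, and C10-C8 links the hydrogen-bearing ring carbon to the alkyne carbon with the hydroxymethyl group. The product on the right is one bicyclic molecule. C1 and C10 are its two bridgeheads, and three bridges of two atoms each span them: N7-N9, N2-N11 and C5-C8. C1-N2 and C1-N7 each drop to a single bond. N9-C10 and N11-C10 each drop to a single bond. N7-N9 and N2-N11 each rise to a double bond. C5-C8 drops from a triple bond to a double bond. All energies are electronic energies in the gas phase; each reaction energy is taken between the separate, relaxed molecules of the two sides; the two levels differ in how the energy is computed, not in the structures: the geometries are those of B3LYP-D3(BJ)/def2-SVP. This step's reaction energy reads -43.1 kcal/mol at B3LYP-D3(BJ)/def2-SVP and -37.2 kcal/mol at B3LYP-D3(BJ)/def2-TZVP; that is a shift of +5.9 kcal/mol. In this class, with 182 steps counted, the median shift is +5.2 kcal/mol, with eight of ten between +4.1 kcal/mol and +6.1 kcal/mol; this step is among those counted and lies inside that span. As to a further step of the class, add 5.2 kcal/mol to the value at B3LYP-D3(BJ)/def2-SVP, and the result estimates that step's reaction energy at B3LYP-D3(BJ)/def2-TZVP, give or take 1.1 kcal/mol, as far as that span reaches from the median; it is the shift's spread that the margin measures: how near either level comes to the true value is another matter. Worked on this step, -43.1 kcal/mol plus 5.2 kcal/mol makes -37.9 kcal/mol; at B3LYP-D3(BJ)/def2-TZVP the calculation gives -37.2 kcal/mol; the two values lie 0.7 kcal/mol apart, inside the margin; the rule aside, 5.9 kcal/mol separates the value at B3LYP-D3(BJ)/def2-SVP from the value at B3LYP-D3(BJ)/def2-TZVP.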